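The bonds to be made and broken are read from the labels of the reaction `Fc1ccc([C:6]#[N+:9][CH2-:7])cc1.C1[CH:4]=[CH:5]1>>Fc1ccc([C:6]2=[N:9][CH2:7][C@H:5]3C[C@@H:4]23)cc1`. The step drawn here, read from left to right, is a 1,3-dipolar cycloaddition of a nitrile ylide to an alkene. Two bonds have to be made, C6-C4 and C7-C5, and none of the drawn bonds is cut: C4-C5 drops to a single bond. The ylide `[CH2-:7][N+:9]#[C:6]c1ccc(F)cc1` is a chain of three heavy atoms, C6, N9 and C7. C6 bears a para-fluorophenyl ring and no hydrogen, and a triple bond ties it to N9. N9 carries the formal positive charge and holds C7 by a single bond. C7 is a methylene carbon with two hydrogens and the formal negative charge. The alkene `[CH:5]1=[CH:4]C1` is cyclopropene, a three-membered ring of C4, C5 and one unlabelled methylene carbon. C4 and C5 share the double bond, and each bears one hydrogen and nothing else beyond the ring. Both ends of the ylide are carbon atoms, and each finds a partner in the alkene: C6 binds C4 and C7 binds C5. The two alkene carbons are equivalent as drawn, so this pairing involves no choice between distinct ends of the alkene. New in the product `Fc1ccc([C:6]2=[N:9][CH2:7][C@H:5]3C[C@@H:4]23)cc1` is a five-membered ring of C6, N9, C7, C5 and C4, fused along C4-C5 to the three-membered ring that cyclopropene brought in. In it N9 is neutral and doubly bonded to C6, which keeps the aryl ring; C7 is an uncharged methylene carbon, and C4 and C5 are drawn as stereocentres, each with one hydrogen. On geometries from B3LYP-D3(BJ)/def2-SVP throughout: electronic energies in the gas phase, with barriers from the complex of the two partners. At B3LYP-D3(BJ)/def2-SVP the saddle point lies 1.0 kcal/mol below the separated molecules and above the complex to which they first bind, 4.0 kcal/mol below them: the barriers here count from that complex. One caution: in a basis of this size each partner borrows the other's basis functions once the two are close, which lowers the complex and the transition state by a few kcal/mol against the separated molecules (basis-set superposition). 3.0 kcal/mol at B3LYP-D3(BJ)/def2-SVP, 4.7 kcal/mol at ωB97M-V/def2-TZVP: this step's barrier moves by +1.7 kcal/mol between the two. For that change the class's median is +1.3 kcal/mol over 193 steps computed alike; eight of ten lie between +0.5 kcal/mol and +1.9 kcal/mol; this step lies inside that span. Add the class's median to a barrier at B3LYP-D3(BJ)/def2-SVP: in eight of ten or more of these steps the sum lay within 0.8 kcal/mol of the barrier at ωB97M-V/def2-TZVP; on a next step of the class allow for as much. On this step itself 3.0 kcal/mol with the median added gives 4.3 kcal/mol, 0.4 kcal/mol from the 4.7 kcal/mol at ωB97M-V/def2-TZVP: within that allowance; with nothing added the two barriers lie 1.7 kcal/mol apart; this step is one of the 193 steps counted.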